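The forecaster could see the drawing, the bonds that change, the level and the medium; it could see no number from the calculation. So the honest start is the drawing itself. The reactant, `Cl[C:4]1=[CH:2][CH2:7]O[CH2:9]1`, is a five-membered ring that holds one oxygen. That oxygen links C7 and C9, and each of these two carbons bears two hydrogens, among them H7 on C7 and H9 on C9. The remaining ring atoms are C2, which bears one hydrogen, and C4, which bears the chlorine, and a double bond joins them. On the right stand `Cl[c:4]1[cH:2][cH:7]o[cH:9]1` and `[H][H]`. To get there, H7-C7 and C9-H9 break and H7-H9 forms, while C7-C2 and C4-C9 each rise to a double bond and C2-C4 drops to a single bond.

The step drawn here, read from left to right, is a loss of dihydrogen from a five-membered ring (a 1,4-elimination across the ring).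

What has to be known is plain enough: how high the climb is, what the changing bonds measure at its top, and where that top lies along the path. None of that can be read off a drawing. Only reasoning can stand in for it until a number arrives.

The forecaster reasoned that the cost of the step should lie in stretching two strong bonds to carbon ahead of any return from the new bond between the hydrogens. It expected the barrier to reflect that cost. It pictured C9-H9 clearly stretched and H7-H9 close to its final length at the top of the climb. The forecaster judged bond breaking and bond making to be balanced, so it expected a transition state midway along the path.

Heights need a convention, and here unless something else is named, an energy here is a free energy (low modes after Grimme, 1 atm) at ωB97M-V/def2-TZVP on geometries from B3LYP-D3(BJ)/def2-SVP in the gas phase, and a barrier is counted from the reactant at its lowest located minimum. How much does the height depend on the method? Asked at five levels, the barrier in free energy (low modes after Grimme, 1 atm) above the reactant at its lowest located minimum in the gas phase, always with the saddle point and the minima on both sides as optimised at B3LYP-D3(BJ)/def2-SVP, comes to 48.7 kcal/mol at B3LYP-D3(BJ)/def2-SVP, 53.3 kcal/mol at B3LYP/6-31G(d), 47.8 kcal/mol at PBE0-D3(BJ)/def2-SVP, 52.9 kcal/mol at ωB97X-D/def2-TZVP and 51.6 kcal/mol at ωB97M-V/def2-TZVP. The blind forecast of 45.0 kcal/mol for the barrier in free energy (low modes after Grimme, 1 atm) above the reactant at its lowest located minimum at ωB97M-V/def2-TZVP//B3LYP-D3(BJ)/def2-SVP in the gas phase was 6.6 kcal/mol too low.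

And where does the step end, set against its start? For the two sides the calculation arrives at a reaction energy in free energy (low modes after Grimme, 1 atm) between the separate, relaxed molecules of the two sides at ωB97M-V/def2-TZVP//B3LYP-D3(BJ)/def2-SVP in the gas phase that comes to 2.2 kcal/mol. Does a surrounding continuum change the height of the climb? Two tests speak to that. In one of them, going from the gas phase to the SMD (solvation model based on density) continuum model of acetonitrile at B3LYP-D3(BJ)/def2-SVP, in electronic energy, moves the barrier, counted from the reactant at its lowest located minimum, by 0.4 kcal/mol, which counts as about the same. In the other, going from the gas phase to the SMD (solvation model based on density) continuum model of toluene at B3LYP-D3(BJ)/def2-SVP, in electronic energy, moves the barrier, counted from the reactant at its lowest located minimum, by 0.4 kcal/mol, which counts as about the same.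

Now the top of the climb, and the bond that must be made there. The product side has H7-H9 measuring 0.76 Å at the product end of the path, and the saddle point has H7-H9 measuring 1.05 Å at the transition state. The forecast of 0.98 Å for H7-H9 was 0.07 Å too short, which counts as a hit. What about the bonds being given up? Of the two, take the one on C9: the path opens with C9-H9 measuring 1.11 Å at the reactant end of the path, and the saddle point has C9-H9 measuring 1.51 Å at the transition state. The forecast of 1.48 Å for C9-H9 was 0.03 Å too short, which counts as a hit. Is the other one any different? It sets out from H7-C7 measuring 1.11 Å at the reactant end of the path. H7-C7 at the transition state, 1.52 Å, and C9-H9, 1.51 Å, are about the same.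

Lengths alone leave open how much bonding remains. Charges are IAO charges and bond orders are Wiberg bond orders in the IAO basis, at B3LYP-D3(BJ)/def2-SVP. The saddle point carries an H7-H9 bond order of 0.43 at the transition state, an H7-C7 bond order of 0.45 and a C9-H9 bond order of 0.46. Inside the ring it has a C7-C2 bond order of 1.24, a C4-C9 bond order of 1.21 and a C2-C4 bond order of 1.58. What do the departing atoms carry? The calculation has a charge of 0.13 e on H7 at the reactant end of the path and a charge of 0.00 e on H7 at the transition state. The other hydrogen shows a charge of 0.13 e on H9 at the reactant end of the path and a charge of 0.01 e on H9 at the transition state.

How far has each bond come along its own change? H7-H9 has made 43% of its change in bond order. On the carbon side, H7-C7 has made 51% of its change in bond order, and C9-H9 has made 51% of its change in bond order. H7-C7 and C9-H9 are about equally far along at the transition state. The three forming and breaking bonds have made 48% of their change in bond order on average at the transition state. The same structure has a synchronicity of 0.95 at the transition state. Along the path the bonds change in one stage, and along the path H7-C7 and C9-H9 change together. Where, finally, does the top lie? The blind forecast that the transition state would be central holds: the transition state is central.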